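Start with the bonds that have to be made and broken, and read them off the labels in the drawing, reactant on the left and product on the right: `CO/[C:5](=[N:2]\C)[N-:4][N+:8]#[C:9]c1ccccc1>>CO[c:5]1[n:2](C)[c:9](-c2ccccc2)[n:8][n:4]1`. The step drawn here, read from left to right, is a ring closure of an N-imidoyl nitrile imine to a 4H-1,2,4-triazole. Which bond do you have to make? C9-N2 forms, between the carbon of the nitrile imine and the imidoyl nitrogen. Which bond do you have to break? None is drawn as breaking. Bond orders change as drawn, though. C5-N2 drops to a single bond, and N4-C5 rises to a double bond. C9-N8, drawn triple on the left, is drawn double on the right. What do you find at the reacting atoms? C9 carries the phenyl group, N2 carries a methyl group, and C5 carries the methoxy group. And the formal charges? The reactant has a minus on N4 and a plus on N8, and the product has none. Count the atoms of the ring in the product and you get five: C5, N2, C9, N8 and N4. Every structure stays as optimised in the gas phase; a solvent model changes the energy alone; each barrier stands above the reactant at its lowest located minimum; the level is B3LYP-D3(BJ)/def2-SVP throughout, and the kind of energy is electronic. The barrier of this step is 5.7 kcal/mol in the gas phase, 6.9 kcal/mol in a conductor-like polarizable continuum model of acetonitrile: a change of +1.2 kcal/mol. Taking the 44 counted steps of the class together, the same change of medium shifts the barrier by +0.9 kcal/mol in the median, and by +0.3 kcal/mol to +1.4 kcal/mol in eight of ten; this step is one of the counted; it lies within that span. With a further step of the class in view, the estimate of the barrier in the conductor-like model of acetonitrile is the value in the gas phase plus 0.9 kcal/mol; the margin that goes with the estimate is 0.6 kcal/mol, the farthest that the span runs from its median; that margin is on the change of medium alone; the margin of this class is larger than half of its median shift (0.6 kcal/mol against 0.9 kcal/mol): in eight of ten counted steps the barrier shifts the same way, by +0.3 kcal/mol at one end and +1.4 kcal/mol at the other. Taking this step as the case, 5.7 kcal/mol plus 0.9 kcal/mol is 6.6 kcal/mol; in the conductor-like model of acetonitrile the calculation finds 6.9 kcal/mol; the gap, 0.3 kcal/mol, lies inside the margin; the barrier in the gas phase, left as it is, lies 1.2 kcal/mol from the value computed in the conductor-like model of acetonitrile.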